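Student: When someone quotes the barrier of this cycloaddition, which number do they mean?

Tutor: Let us look at the two molecules before any number. The dipole `C[N-:4][N+:8]#[C:1]C(F)(F)F` has a three-atom chain, C1, N8 and N4. C1 carries a trifluoromethyl group, and N4, drawn with the negative charge, carries a methyl group. The other partner, `C=[C:3]=[CH2:9]`, is three carbons joined by two cumulated double bonds; C3 is the middle carbon and C9 a methylene end. In the product `C=[C:3]1[N:4](C)[N:8]=[C:1](C(F)(F)F)[CH2:9]1` two new bonds appear: C1-C9 forms and N4-C3 forms. The reacting atoms close a ring of five atoms at the transition state. The untouched double bond of the three-carbon partner stays outside the ring as a methylene group on C3.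

A forecaster who saw only these structures reasoned that the trifluoromethyl group would make the dipole a better acceptor. It reasoned that the methylene end would be the nucleophilic carbon and would attack the dipole carbon. The forecaster judged the dipole reactive and weakly stabilised, so the saddle point should lie low. For the reaction energy the forecaster argued that two pi bonds would be traded for two sigma bonds, and that a high-energy charged dipole would become a neutral ring. It therefore expected a strong release of energy.

Now the convention: what follows is electronic energy at ωB97M-V/def2-TZVP on geometries from B3LYP-D3(BJ)/def2-SVP in the gas phase wherever nothing else is named, with each barrier counted from the separated molecules. With that fixed, the calculation gives a barrier in electronic energy above the separated molecules at ωB97M-V/def2-TZVP//B3LYP-D3(BJ)/def2-SVP in the gas phase that comes to 9.9 kcal/mol. On the height of the saddle point, the blind forecast of 8.0 kcal/mol for the barrier in electronic energy above the separated molecules at ωB97M-V/def2-TZVP//B3LYP-D3(BJ)/def2-SVP in the gas phase lies 1.9 kcal/mol under the calculated value and counts as a hit. The product side comes with a -90.0 kcal/mol reaction energy in electronic energy between the separate, relaxed molecules of the two sides at ωB97M-V/def2-TZVP//B3LYP-D3(BJ)/def2-SVP in the gas phase. The blind forecast of -52.0 kcal/mol for the reaction energy in electronic energy between the separate, relaxed molecules of the two sides at ωB97M-V/def2-TZVP//B3LYP-D3(BJ)/def2-SVP in the gas phase lies 38.0 kcal/mol over the calculated value.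

The next question is where the count starts. The two partners can form a complex on the way to the saddle point, and from there one finds a barrier in electronic energy above the complex of the two partners at ωB97M-V/def2-TZVP//B3LYP-D3(BJ)/def2-SVP in the gas phase that comes to 12.5 kcal/mol. The geometry's own method has its own gap between the two zeros: counted from the complex of the two partners the barrier in electronic energy at B3LYP-D3(BJ)/def2-SVP in the gas phase is 4.9 kcal/mol higher than counted from the separated molecules. The depth of the complex is no sharp number here: in a double-zeta basis close partners borrow each other's basis functions, and that lowers both the complex and the transition state by a few kcal/mol against the separated molecules.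

Then comes the choice of method on the same geometries: with the saddle point and the minima on both sides kept as optimised at B3LYP-D3(BJ)/def2-SVP, the barrier in electronic energy above the separated molecules in the gas phase comes to 4.9 kcal/mol at B3LYP-D3(BJ)/def2-SVP, 7.9 kcal/mol at M06-2X/6-31G(d), 4.8 kcal/mol at PBE0-D3(BJ)/def2-SVP, 7.6 kcal/mol at PBE0-D3(BJ)/def2-TZVP and 9.9 kcal/mol at ωB97M-V/def2-TZVP. Against the geometry's own method, going from B3LYP-D3(BJ)/def2-SVP to M06-2X/6-31G(d)//B3LYP-D3(BJ)/def2-SVP, in electronic energy in the gas phase, raises the barrier, counted from the separated molecules, by 3.0 kcal/mol. Keeping the small basis, going from B3LYP-D3(BJ)/def2-SVP to PBE0-D3(BJ)/def2-SVP//B3LYP-D3(BJ)/def2-SVP, in electronic energy in the gas phase, moves the barrier, counted from the separated molecules, by 0.1 kcal/mol, which counts as about the same. With the bigger basis, going from B3LYP-D3(BJ)/def2-SVP to PBE0-D3(BJ)/def2-TZVP//B3LYP-D3(BJ)/def2-SVP, in electronic energy in the gas phase, raises the barrier, counted from the separated molecules, by 2.7 kcal/mol.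

What remains is the surrounding medium. For the polar solvent, going from the gas phase to a conductor-like polarizable continuum model of acetonitrile at B3LYP-D3(BJ)/def2-SVP, in electronic energy, raises the barrier, counted from the separated molecules, by 1.7 kcal/mol, and going from the gas phase to the SMD (solvation model based on density) continuum model of acetonitrile at B3LYP-D3(BJ)/def2-SVP, in electronic energy, raises the barrier, counted from the separated molecules, by 1.4 kcal/mol. For the hydrocarbon solvent, going from the gas phase to a conductor-like polarizable continuum model of toluene at B3LYP-D3(BJ)/def2-SVP, in electronic energy, moves the barrier, counted from the separated molecules, by 0.9 kcal/mol, which counts as about the same, and going from the gas phase to the SMD (solvation model based on density) continuum model of toluene at B3LYP-D3(BJ)/def2-SVP, in electronic energy, moves the barrier, counted from the separated molecules, by 0.8 kcal/mol, which counts as about the same.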